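On first seeing `[H]/[N:9]=[C:6](\C(C)C)[O:8][CH3:2]` beside `CC(C)[C:6](=[O:8])[NH:9][CH3:2]`, the forecaster thought of a methyl group that would have to hop from the oxygen O8 to the nitrogen N9. Look at the two drawings yourself. In the reactant the methyl carbon C2 is bonded to O8, and C6 carries a double bond to N9. In the product C2 is bonded to N9, and C6 carries a double bond to O8. The isopropyl group stands on C6 on both sides.

What would the saddle point look like? The forecaster pictured C2 bridging O8 and N9, closing a small ring with C6. It reasoned that the methyl carbon would be weakly bound on both sides at once. The forecaster argued that the geometry of the ring would allow only poor overlap between C2 and the two heteroatoms. The isopropyl group was thought to be a spectator that would do nothing to stabilise the bridging methyl.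

How long should the two partial bonds be? The forecaster expected the product to be the stabler side, and it reasoned that this would pull the saddle point somewhat toward the reactant. It therefore expected the stretch in C2-O8 to be the smaller of the two distances and C2-N9 the greater. The forecaster judged that both distances would remain long and alike, so it expected a central transition state. And the barrier? The forecaster reasoned that a poorly stabilised bridging methyl in so tight a ring should cost a great deal of energy.

The data set of Grambow, Pattanaik and Green gives the saddle point and the energies at ωB97X-D3/def2-TZVP: enthalpies in the gas phase, each side as the set optimised it. Ours, at B3LYP-D3(BJ)/def2-SVP on the set's geometries, are the bond orders (Wiberg, IAO basis), the IAO charges and any energy named at that level. The set checked that the motion of the imaginary mode fits the bonds that change, and it reports no path followed down from the saddle point. In the set the step runs the other way round, from the side told here as the product; the barrier at the set's level is counted from the set's own energies of the saddle point and of the side told here as the reactant.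

Now take the pictures one by one, and begin with the bond that breaks. The optimised reactant has C2-O8 measuring 1.42 Å in the reactant, and at the four-membered ring of reacting atoms you find C2-O8 measuring 2.02 Å at the transition state. On that distance, the forecast of 1.98 Å for C2-O8 came out 0.04 Å too short, which counts as a hit. What about the bond that forms? The saddle point shows C2-N9 measuring 2.11 Å, to be set beside C2-N9 measuring 1.44 Å in the product. The blind forecast of 2.12 Å for C2-N9 at the transition state came out 0.01 Å too long, which counts as a hit.

Lengths are one view of the saddle point; bond orders are another. There the calculation finds a C2-O8 bond order of 0.42 and a C2-N9 bond order of 0.44. The two bonds inside the ring that only change their order show an N9-C6 bond order of 1.57 and a C6-O8 bond order of 1.36. How far has each of the methyl's bonds come? In shares of the whole change, C2-O8 has made 56% of its change in bond order, and C2-N9 has made 44% of its change in bond order. Averaged, the two forming and breaking bonds have made 50% of their change in bond order on average. As to where the saddle point lies between the two sides: the blind forecast that the transition state would be central holds: the transition state is central.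

You may also ask what the oxygen carries. The charges come out as -0.34 e on O8 in the reactant and -0.47 e on O8 at the transition state. The vibrational analysis of the saddle point has a single imaginary frequency of 762i cm-1.

That leaves the energies. Between the two sides the computed result is a reaction energy of -18.4 kcal/mol. For the way back you have a 75.6 kcal/mol reverse barrier above the product. And how high is the climb in the direction told here? The methyl shift has a barrier of 57.2 kcal/mol above the reactant. Against that figure, the blind forecast of 60.0 kcal/mol for the barrier came out 2.8 kcal/mol too high.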